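In `F[C:11]1=[CH:5][CH2:7][CH2:10][CH:6]=[CH:8]1` a fluorine stands on C11, and a ring double bond joins C11 to C5. C5 is bonded to C7, C7 to C10, and C10 to C6, which carries a double bond to C8. C7 and C10 are thus two neighbouring methylene carbons, and the named hydrogens are H7 on C7 and H10 on C10. In `O=C1[CH:4]=[CH:13]C(=O)O1` a double bond joins C4 and C13, and each of these carbons is attached to a carbonyl carbon of the cyclic anhydride. The reaction as drawn is `F[C:11]1=[CH:5][CH2:7][CH2:10][CH:6]=[CH:8]1.O=C1OC(=O)[CH:13]=[CH:4]1>>F[c:11]1[cH:5][cH:7][cH:10][cH:6][cH:8]1.O=C1OC(=O)[CH2:13][CH2:4]1`. As drawn, from left to right, this step is a transfer of two hydrogens from a dihydroarene to an alkene, drawn as one step. H7 passes from C7 to C4 and H10 passes from C10 to C13: H7-C4 and H10-C13 form, while H7-C7 and C10-H10 break. How high is the saddle point of this transfer? What number does it take when the kind of energy changes, when the level of theory changes, and when a continuum solvent surrounds the molecules?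

Energies are given in electronic energy at ωB97M-V/def2-TZVP//B3LYP-D3(BJ)/def2-SVP in the gas phase, unless something else is named, and a barrier is counted from the separated molecules. On this convention the calculation finds a barrier of 28.8 kcal/mol in electronic energy above the separated molecules at ωB97M-V/def2-TZVP//B3LYP-D3(BJ)/def2-SVP in the gas phase. Zero-point energy is the next term, and the step then has a barrier of 25.3 kcal/mol in electronic energy with zero-point energy above the separated molecules at ωB97M-V/def2-TZVP//B3LYP-D3(BJ)/def2-SVP in the gas phase. Enthalpy comes after it, with a barrier of 24.9 kcal/mol in enthalpy above the separated molecules at ωB97M-V/def2-TZVP//B3LYP-D3(BJ)/def2-SVP in the gas phase. For the same saddle point, the free energy gives a barrier of 37.2 kcal/mol in free energy (harmonic, 1 atm) above the separated molecules at ωB97M-V/def2-TZVP//B3LYP-D3(BJ)/def2-SVP in the gas phase. The treatment of the low modes is the next choice, and it brings a barrier of 38.4 kcal/mol in free energy (low modes after Grimme, 1 atm) above the separated molecules at ωB97M-V/def2-TZVP//B3LYP-D3(BJ)/def2-SVP in the gas phase. The standard state comes last. For dissolved molecules, the standard state of a free energy is the reference concentration at which each species is counted, a fixed number of moles per litre. The harmonic treatment on this footing yields a barrier of 35.3 kcal/mol in free energy (harmonic, 1 M) above the separated molecules at ωB97M-V/def2-TZVP//B3LYP-D3(BJ)/def2-SVP in the gas phase. The low-mode treatment yields a barrier of 36.5 kcal/mol in free energy (low modes after Grimme, 1 M) above the separated molecules at ωB97M-V/def2-TZVP//B3LYP-D3(BJ)/def2-SVP in the gas phase.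

The same geometries can also be taken to other levels of theory. With the saddle point and the minima on both sides kept as optimised at B3LYP-D3(BJ)/def2-SVP, the barrier in electronic energy above the separated molecules in the gas phase comes to 16.9 kcal/mol at B3LYP-D3(BJ)/def2-SVP, 19.2 kcal/mol at B3LYP-D3(BJ)/6-31G(d), 27.6 kcal/mol at M06-2X/def2-TZVP and 28.8 kcal/mol at ωB97M-V/def2-TZVP. What does each level do relative to the geometry's own? Set against B3LYP-D3(BJ)/def2-SVP, B3LYP-D3(BJ)/6-31G(d)//B3LYP-D3(BJ)/def2-SVP raises the barrier, counted from the separated molecules, by 2.3 kcal/mol, both in electronic energy in the gas phase. Next, set against B3LYP-D3(BJ)/def2-SVP, M06-2X/def2-TZVP//B3LYP-D3(BJ)/def2-SVP raises the barrier, counted from the separated molecules, by 10.7 kcal/mol, both in electronic energy in the gas phase.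

Two continuum models and two solvents remain. Going from the gas phase to a conductor-like polarizable continuum model of acetonitrile at B3LYP-D3(BJ)/def2-SVP, in electronic energy, lowers the barrier, counted from the separated molecules, by 1.2 kcal/mol. Next, going from the gas phase to the SMD (solvation model based on density) continuum model of acetonitrile at B3LYP-D3(BJ)/def2-SVP, in electronic energy, moves the barrier, counted from the separated molecules, by 0.8 kcal/mol, which counts as about the same. Then, going from the gas phase to a conductor-like polarizable continuum model of toluene at B3LYP-D3(BJ)/def2-SVP, in electronic energy, moves the barrier, counted from the separated molecules, by 0.6 kcal/mol, which counts as about the same. Finally, going from the gas phase to the SMD (solvation model based on density) continuum model of toluene at B3LYP-D3(BJ)/def2-SVP, in electronic energy, moves the barrier, counted from the separated molecules, by 0.4 kcal/mol, which counts as about the same.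

Where does the step lead? The path has a reaction energy of -39.9 kcal/mol in electronic energy between the minima at the two ends of the path at B3LYP-D3(BJ)/def2-SVP in the gas phase. The transfer has a reaction energy of -39.9 kcal/mol in electronic energy between the minima at the two ends of the path at ωB97M-V/def2-TZVP//B3LYP-D3(BJ)/def2-SVP in the gas phase.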